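Which bonds have to be made and broken to get from the left side to the right side of `C[N-:3][N+:1]#[C:5]C(F)(F)F.C1C[C:7](=[O:2])CCO1>>C[N:3]1[N:1]=[C:5](C(F)(F)F)[O:2][C:7]12CCOCC2`?

The step drawn here, read from left to right, is a 1,3-dipolar cycloaddition of a nitrile imine to a carbonyl group.

Two bonds form: C5-O2 and N3-C7. No pair of atoms bonded on the left comes apart on the right. C5-N1 is drawn as a triple bond on the left and as a double bond on the right. O2-C7 drops to a single bond. The N3-N1 bond is drawn single on both sides.

Now take the molecules one at a time. The nitrile imine has a core of three atoms, running N3, N1, C5. N3 carries a methyl group and the formal negative charge. N1, in the middle, carries the formal positive charge and has no substituent. C5 carries the trifluoromethyl group.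

Its partner is a ketone in a six-membered ring. The carbonyl carbon C7 bears O2 and two ring methylene groups, and the ring oxygen stands across the ring from C7. So each end of the three-atom core meets one end of the carbonyl group: C5 meets O2, and N3 meets C7.

At the saddle point the reacting atoms form a ring of five atoms: N3, N1, C5, O2 and C7.

The product holds a new five-membered ring, closed by the two new bonds. In it O2 links C5 and C7, N3 bears the methyl group and C7, and C7 is a spiro centre shared with the six-membered ring of the ketone. The formal charges of the nitrile imine are gone.

Gas phase, electronic energies, barriers from the separated molecules; the geometries come from B3LYP-D3(BJ)/def2-SVP. From M06-2X/def2-TZVP to ωB97M-V/def2-TZVP this step's barrier goes from 12.7 kcal/mol to 9.4 kcal/mol: by -3.3 kcal/mol. Among the 35 steps of its class computed alike the median move is -2.0 kcal/mol; between -3.3 kcal/mol and -1.5 kcal/mol lie eight of ten: this step lies at the lower edge of that span. For a next step of this class computed alike: add the class's median to the barrier at M06-2X/def2-TZVP and allow for 1.3 kcal/mol: in eight of ten or more of these steps the sum lay that near the barrier at ωB97M-V/def2-TZVP. For this step too the sum came within the allowance: 10.7 kcal/mol, 1.3 kcal/mol from its barrier at ωB97M-V/def2-TZVP; with nothing added the two barriers lie 3.3 kcal/mol apart; this step is itself among the 35 steps counted.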